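The cyclopropyl member is drawn as `C/[C:1]([CH3:8])=[CH:4]/[CH:6]=[N:2]/C1CC1`, and the 3-nitrophenyl member as `C/[C:1]([CH3:8])=[CH:4]/[CH:6]=[N:2]/c1cccc([N+](=O)[O-])c1`. In both, N2 is doubly bonded to C6, C6 is joined to C4, and C4 is doubly bonded to C1. C1 bears two methyl groups, and one of them, C8, holds the hydrogen H8. The step as drawn is `C/[C:1]([CH3:8])=[CH:4]/[CH:6]=[N:2]/C1CC1>>C[C:1](=[CH2:8])/[CH:4]=[CH:6]\[NH:2]C1CC1`: the H8-C8 bond breaks and the H8-N2 bond forms. The one group that varies stands directly on N2, an atom that gains a bond in this step. The cyclopropyl group is a saturated three-membered carbon ring, and the 3-nitrophenyl group is a benzene ring with its nitro group meta to the point of attachment.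

The forecaster pictured the hydrogen moving with partial proton character. It reasoned that a nitrogen richer in electrons would accept the hydrogen more readily. The cyclopropyl group was expected to leave N2 basic because it offers no pi system to compete for the lone pair. The aryl ring would draw that lone pair into its own pi system, and the nitro group would pull density inductively through the ring. Both effects should make N2 a poorer acceptor. Conjugation was also expected to stabilise the aryl reactant. The forecaster concluded that the cyclopropyl member would have the lower barrier and guessed a size for the gap.

Read every energy as electronic energy at ωB97M-V/def2-TZVP on geometries from B3LYP-D3(BJ)/def2-SVP in the gas phase unless the sentence names something else, and every barrier as measured from the reactant at its lowest located minimum. The blind forecast that the cyclopropyl member would have the lower barrier does not hold: the barrier in electronic energy above the reactant at its lowest located minimum at ωB97M-V/def2-TZVP//B3LYP-D3(BJ)/def2-SVP in the gas phase for the 3-nitrophenyl member, 29.5 kcal/mol, is lower than that for the cyclopropyl member, 32.4 kcal/mol. Passing from the cyclopropyl group to the 3-nitrophenyl group on N2, the barrier in electronic energy above the reactant at its lowest located minimum at ωB97M-V/def2-TZVP//B3LYP-D3(BJ)/def2-SVP in the gas phase of the 3-nitrophenyl member lies 2.9 kcal/mol below that of the cyclopropyl member. As for the margin, the blind forecast of 2.0 kcal/mol for the gap by which the cyclopropyl member would lie below the other, both barriers taken in electronic energy above the reactant at its lowest located minimum at ωB97M-V/def2-TZVP//B3LYP-D3(BJ)/def2-SVP in the gas phase, came out 4.9 kcal/mol too large.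

The two saddle points come next. Bond orders are Wiberg bond orders in the IAO basis, at B3LYP-D3(BJ)/def2-SVP. The group on N2 stands at one end of the shift, and the bond that it touches is H8-N2. At the other end of the shift lies H8-C8. Set side by side, the two members are about the same in the H8-N2 distance, the H8-C8 distance, the share of its change in bond order that H8-N2 has made and the share of its change in bond order that H8-C8 has made, all at the transition state. Within the 3-nitrophenyl member, H8-C8 and H8-N2 are about equally far along at the transition state of the 3-nitrophenyl member. Along the path, the transition state is central in both members.

The step ends at the products, `C=C(C)/C=C\NC1CC1` for the cyclopropyl member and `C=C(C)/C=C\Nc1cccc([N+](=O)[O-])c1` for the 3-nitrophenyl member. The reaction energy in electronic energy between the reactant and the product, each at its lowest located minimum at ωB97M-V/def2-TZVP//B3LYP-D3(BJ)/def2-SVP in the gas phase for the cyclopropyl member, 5.8 kcal/mol, is higher than that for the 3-nitrophenyl member, 2.8 kcal/mol.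

One further pair of barriers closes the comparison. The barrier in electronic energy above the reactant at its lowest located minimum at B3LYP-D3(BJ)/def2-SVP in the gas phase for the cyclopropyl member, 28.6 kcal/mol, is higher than that for the 3-nitrophenyl member, 25.6 kcal/mol.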